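`COc1ccc([C:7]2=[C:4](C)[CH2:2][O:1][C:8](=O)[CH2:6]2)cc1>>COc1ccc([C:7]([C:4](C)=[CH2:2])=[CH2:6])cc1.O=[C:8]=[O:1]`

`CC(=O)O[C:7]1=[C:4](C)[CH2:2][O:1][C:8](=O)[CH2:6]1>>CC(=O)O[C:7]([C:4](C)=[CH2:2])=[CH2:6].O=[C:8]=[O:1]`

Read from left to right, both reactions drawn here are of one class: each is a retro-hetero-Diels-Alder loss of carbon dioxide from a 3,6-dihydro-2-pyranone to a diene.

Both reactions start from the same six-membered ring, made up of C7, C4, C2, O1, C8 and C6. In this ring, O1 is the ester oxygen, C8 is the carbonyl carbon, C2 and C6 are methylene carbons, and a double bond joins C7 to C4. C4 carries a methyl group in both molecules. The bond changes are shared as well. Two bonds break, C6-C8 and C2-O1, and no bond arises between atoms that are unbonded in the reactant. Within the ring, C6-C7 rises to a double bond, C4-C2 rises to a double bond, O1-C8 rises to a double bond, and C7-C4 drops to a single bond. The one group that is changed stands on C7. In the 4-methoxyphenyl member, C7 carries a benzene ring through a ring carbon, with a methoxy group para to that link. In the acetoxy member, C7 carries an acetate group through its single-bonded oxygen. C7 keeps all its neighbours and takes part in neither breaking bond; it is adjacent to C6, an atom of the breaking bond C6-C8. The products are carbon dioxide, built from C8, O1 and the carbonyl oxygen, and a diene with the carbon chain C6, C7, C4, C2, which retains the methyl group on C4 and the varied group on C7.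

All barriers here are electronic energies in the gas phase; no structure is optimised anew for either level: the geometries are those of B3LYP-D3(BJ)/def2-SVP; the two barriers have the same kind of zero: the reactant at its lowest located minimum; two barriers that lie 1.0 kcal/mol or less apart count as too close to call.

At M06-2X/def2-TZVP the calculation gives 44.4 kcal/mol for the 4-methoxyphenyl member and 46.2 kcal/mol for the acetoxy member; the 4-methoxyphenyl member's is the lower by 1.8 kcal/mol.

For the 4-methoxyphenyl member the barrier at ωB97M-V/def2-TZVP is 42.8 kcal/mol, for the acetoxy member it is 44.5 kcal/mol; the 4-methoxyphenyl member's is the lower by 1.7 kcal/mol.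

With the change of level the 4-methoxyphenyl member's barrier moves by -1.6 kcal/mol and the acetoxy member's by -1.7 kcal/mol; the acetoxy member's barrier less the 4-methoxyphenyl member's makes a gap of +1.8 kcal/mol before the change and of +1.7 kcal/mol after, a move of 0.1 kcal/mol.

For the 387 pairs counted in this class, which 306 reactions make up, a barrier's move has a median size of 1.5 kcal/mol, a gap's move one of 0.2 kcal/mol, and eight of ten gaps move by no more than 0.4 kcal/mol; where the gap is called at M06-2X/def2-TZVP, in 255 pairs, the order holds at ωB97M-V/def2-TZVP in 243, turns in none and is too close to call in 12; this pair is among those counted.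

Where a further pair of the class comes in, carry the gap over from M06-2X/def2-TZVP to ωB97M-V/def2-TZVP unchanged and allow 0.4 kcal/mol, which covers eight cases of ten; a barrier by itself moves by 1.5 kcal/mol in the median, at least twice as far as a gap (0.2 kcal/mol); these numbers leave aside how near either level comes to the truth.

For this pair the gap's move is 0.1 kcal/mol: within the 0.4 kcal/mol that covers eight cases of ten; the 4-methoxyphenyl member has the lower barrier at M06-2X/def2-TZVP and at ωB97M-V/def2-TZVP alike: the order holds.

How often such an estimate holds was counted on some computed cases of the class; for further cases it may hold less often.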